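A four-membered ring. That was what the forecaster thought on seeing the structures, and I start there too.

I lay the reactant out: `[H]/N=[C:8](\[NH:2][C:4](=O)C(=O)O)[CH2:3]N`. C8 carries an imino nitrogen, the aminomethyl carbon C3 and N2. N2 is joined to the carbonyl carbon C4, and C4 bears the carboxylic acid group. The products are `N[CH2:3][C:4](=O)C(=O)O` and `N=[C:8]=[NH:2]`. So C3-C8 breaks, N2-C4 breaks, and C3-C4 forms. The reacting atoms C3, C8, N2 and C4 close a ring of four atoms at the transition state.

Now the forecast. The forecaster reasoned that a four-centre reshuffle would be electronically unfavourable. It pictured a carbon attacking the carbonyl carbon while the nitrogen leaves, and it expected no cyclic stabilisation to help. The barrier should therefore be large, in the forecaster's view. The forecaster thought the cost would be eased somewhat, since the leaving nitrogen would end up in a stable cumulated fragment and since the accepting carbon would be electrophilic. The forecaster judged that the amino group on the migrating carbon and the acid group would do nothing for the ring geometry. The forecaster argued that making and breaking would balance and would have to happen jointly, so the saddle point should be central. Both breaking bonds were expected to be stretched by like amounts. The forecaster reasoned that the carbon-carbon bond would be the longer one because it would start longer and would be nonpolar. The forecaster assumed that the amide bond would stay shorter owing to leftover double-bond character.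

I turn to the optimised geometry. I take the carbon-carbon bond that has to go. The path begins with C3-C8 measuring 1.52 Å at the reactant end of the path, and the saddle point has C3-C8 measuring 2.47 Å at the transition state. The forecast of 2.10 Å for C3-C8 is 0.37 Å shorter than the calculated value.

Next the amide bond. I find N2-C4 measuring 1.36 Å at the reactant end of the path, then N2-C4 measuring 1.48 Å at the transition state. On this distance, the forecast of 1.95 Å for N2-C4 is 0.47 Å longer than the calculated value. The two breaking bonds are stretched less evenly than the forecaster expected, C3-C8 far more than N2-C4.

The new bond is there too, with C3-C4 measuring 2.14 Å.

How far has each bond come? A convention before I go on: by bond order is meant the Wiberg bond order in the IAO basis, by charge the IAO charge, at B3LYP-D3(BJ)/def2-SVP. C3-C8 has made 83% of its change in bond order at the transition state. C3-C4 has made 38% of its change in bond order, and N2-C4 has made 32% of its change in bond order. The mean is what I want next: the three forming and breaking bonds have made 51% of their change in bond order on average. As to where the saddle point sits, the blind forecast that the transition state would be central holds: this is a central transition state.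

The height remains. I fix the terms: what follows is electronic energy at ωB97M-V/def2-TZVP on geometries from B3LYP-D3(BJ)/def2-SVP in the gas phase wherever nothing else is named, with each barrier counted from the minimum at the reactant end of the path. The climb comes out as a barrier in electronic energy above the minimum at the reactant end of the path at ωB97M-V/def2-TZVP//B3LYP-D3(BJ)/def2-SVP in the gas phase that comes to 88.6 kcal/mol. Against that number, the blind forecast of 58.0 kcal/mol for the barrier in electronic energy above the minimum at the reactant end of the path at ωB97M-V/def2-TZVP//B3LYP-D3(BJ)/def2-SVP in the gas phase lies 30.6 kcal/mol under the calculated value.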